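The bonds at stake carry their labels in the drawing: `O=c1o[cH:6][cH:3][cH:1][c:2]1F.C1CC1[C:4]#[CH:9]>>O=C1O[C@@H:6]2[CH:3]=[CH:1][C@@:2]1(F)[CH:9]=[C:4]2C1CC1`. As drawn, from left to right, this step is a Diels-Alder reaction of a 2-pyrone with an alkyne. C2-C9 and C6-C4 are the two bonds that form, and no bond breaks outright. The pyrone is a six-membered ring: carbonyl carbon, ring oxygen, C6, C3, C1, C2. Written with localised bonds, it has C2-C1 and C3-C6 as its ring double bonds. C2 carries fluorine and is bonded to the carbonyl carbon; C6 carries hydrogen and is bonded to the ring oxygen. On the alkyne, C4 carries the cyclopropyl group and C9 carries hydrogen. The pairing as drawn: fluorine-bearing C2 with hydrogen-bearing C9, and C6 with cyclopropyl-bearing C4. C2-C1 drops to a single bond, C3-C6 drops to a single bond, and C1-C3 rises to a double bond. The triple bond C9-C4 becomes a double bond. In the product, C2 and C6 are bridgeheads joined by three two-atom bridges: the carbonyl carbon with the ring oxygen, C1-C3, and C9-C4. Every barrier here is an electronic energy at B3LYP-D3(BJ)/def2-SVP; barriers are heights above the separated molecules; the geometries are those optimised in the gas phase, and a solvent model enters by single-point energies on them. This step's barrier is 17.4 kcal/mol in the gas phase and 18.4 kcal/mol in a conductor-like polarizable continuum model of toluene; the shift with the change of medium is +1.0 kcal/mol. With 389 steps of this class counted, this change of medium moves the barrier by +0.7 kcal/mol in the median; +0.3 kcal/mol to +1.2 kcal/mol covers eight of ten steps; this step is one of the counted; it lies within that span. If a further step of this class is in question, the barrier in the gas phase plus 0.7 kcal/mol serves as the estimate of the one in the conductor-like model of toluene; that estimate has a margin of 0.5 kcal/mol, the span's greatest distance from the median; the margin is as wide as the shift scatters in the class and says nothing of a model's accuracy; the margin of this class is larger than half of its median shift (0.5 kcal/mol against 0.7 kcal/mol): in eight of ten counted steps the barrier shifts the same way, by +0.3 kcal/mol at one end and +1.2 kcal/mol at the other. On the present step 17.4 kcal/mol plus 0.7 kcal/mol comes out at 18.1 kcal/mol, while the conductor-like model of toluene gives 18.4 kcal/mol, so that 0.3 kcal/mol lies between the two, inside the margin; with nothing added the gap would be 1.0 kcal/mol.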